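The reactant `C/[C:1](N)=[CH:7]/[CH2:6][CH:9](O)[OH:8]` can be read from one end to the other. C1 carries a methyl group and an amino group and is joined to C7 by a double bond. C7 is bonded to the methylene carbon C6, and C6 is bonded to C9, a carbon that bears two hydroxyl groups. One of these hydroxyl groups is O8 with its hydrogen H8. The products are `O=CO` and `C=CC(C)N`, and the labelled equation `C/[C:1](N)=[CH:7]/[CH2:6][CH:9](O)[OH:8]>>O[CH:9]=[O:8].C[CH:1](N)[CH:7]=[CH2:6]` tells what has to happen between them. C1-H8 forms. O8-H8 breaks, and C9-C6 breaks as well. In the drawn structures C9-O8 rises to a double bond, C6-C7 rises to a double bond, and C1-C7 drops to a single bond. The reacting atoms C1, C7, C6, C9, O8 and H8 close a ring of six atoms at the transition state.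

What would one anticipate from these structures alone? The forecaster pictured a single cyclic passage with no intermediate, so the path should run in one stage. The forecaster reasoned that the two hydroxyl groups on C9 would drive the new carbonyl group. It reasoned further, mistakenly, that the amino group on C1 would make that carbon a good place for a hydrogen of protonic character to land; in an enamine the nucleophilic carbon is the far one, here C7. On the forecaster's reasoning, both effects were expected to bring the barrier down, while the cleavage of a carbon-carbon bond was expected to keep it from vanishing. Within the single event the forecaster thought that the hydrogen would move off O8 before its bond to C1 developed, since the oxygen was thought to be the most polarized site. The transition state should sit midway, the forecaster concluded.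

Two conventions are needed for what comes next. Throughout, energies are given in electronic energy at B3LYP-D3(BJ)/def2-SVP in the gas phase, unless something else is named, and a barrier is counted from the minimum at the reactant end of the path. Also, by bond order is meant the Wiberg bond order in the IAO basis.

The place to look on the reactant side of the path is the hydrogen between O8 and C1, and beside it the carbon-carbon bond that holds the two future fragments. In the calculation, 26% into the stretch of the path in which the bonds change, the electronic energy at B3LYP-D3(BJ)/def2-SVP in the gas phase stands at 34.2 kcal/mol above the minimum at the reactant end of the path; C1-H8 is 1.78 Å long (bond order 0.08), O8-H8 is 0.98 Å long (0.76), C9-C6 is 2.00 Å long (0.71).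

How high does the path go from there? At its top the optimised saddle point shows a barrier in electronic energy above the minimum at the reactant end of the path at B3LYP-D3(BJ)/def2-SVP in the gas phase that comes to 45.8 kcal/mol. A single-point energy on the same geometry yields a barrier in electronic energy above the minimum at the reactant end of the path at ωB97M-V/def2-TZVP//B3LYP-D3(BJ)/def2-SVP in the gas phase that comes to 53.6 kcal/mol. Regarding the height, the blind forecast of 33.0 kcal/mol for the barrier in electronic energy above the minimum at the reactant end of the path at B3LYP-D3(BJ)/def2-SVP in the gas phase was 12.8 kcal/mol too low.

Where along the bond changes does this top lie? The transition state comes at 51% of the stretch of the path in which the bonds change. On its position, the blind forecast that the transition state would be central holds: judged by how far the bond changes have come, the transition state is central.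

The same three bonds are worth a look again on the product side, where the question is where H8 now sits and what remains between C6 and C9. The computed path shows that 75% into the stretch of the path in which the bonds change, the electronic energy at B3LYP-D3(BJ)/def2-SVP in the gas phase stands at 27.1 kcal/mol above the minimum at the reactant end of the path; C1-H8 is 1.10 Å long (bond order 0.79), O8-H8 is 1.65 Å long (0.09), C9-C6 is 2.41 Å long (0.08).

There remains the question of how the bond changes are spread over the path. For the hydrogen's new bond, C1-H8 is half changed at 54% of the stretch of the path in which the bonds change, and for its old one, O8-H8 is half changed at 53% of that stretch. Concerning the sequence of these two, the blind forecast that O8-H8 would change before C1-H8 along the path stays open: the calculation does not settle it. The forecast that the path would run in one stage holds: the path runs in one stage.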